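In `CC(=O)N(C)[C:6](=[CH2:9])[CH2:2][N+:4](C)(C)[O-:7]>>CC(=O)N(C)[C:6]([CH2:9][O:7][N:4](C)C)=[CH2:2]`, the nitrogen N4 carries a formal positive charge, two methyl groups and the oxygen O7, which carries a formal negative charge, and a methylene carbon, C2, links N4 to the alkene carbon C6. Besides C2, C6 bears an amide nitrogen, itself substituted by a methyl group and an acetyl group, and it is double-bonded to the terminal methylene carbon C9. The step drawn here, read from left to right, is a [2,3]-Meisenheimer rearrangement of an allylic amine oxide. The five atoms O7, N4, C2, C6 and C9 form an open chain in the reactant, with O7 and C9 at its two ends. The bond C2-N4 breaks and the new bond C9-O7 forms, joining the two ends of that chain. C9-C6 drops to a single bond and C6-C2 rises to a double bond. New in the product are an oxygen bridge from C9 to the neutral nitrogen N4 and a terminal methylene carbon C2, now double-bonded to the amide-bearing carbon C6. Barriers from the reactant at its lowest located minimum, in electronic energy, in the gas phase, on geometries optimised at B3LYP-D3(BJ)/def2-SVP. The barrier of this step: 25.5 kcal/mol at M06-2X/def2-TZVP; 24.0 kcal/mol at ωB97M-V/def2-TZVP; the move, -1.5 kcal/mol. The median move among 91 steps of its class computed alike is -1.5 kcal/mol; between -1.9 kcal/mol and +0.1 kcal/mol fall eight of ten moves: this step lies inside that span. In size the class's median move, -1.5 kcal/mol, stays under the allowance, so the allowance matters more; what carries over to a next step computed alike is the barrier at M06-2X/def2-TZVP plus the class's median, with an allowance of 1.6 kcal/mol, as an estimate of the barrier at ωB97M-V/def2-TZVP: in eight of ten cases or more a counted step stayed within the allowance. If nothing is added, this step's barrier at M06-2X/def2-TZVP is 1.5 kcal/mol off the one at ωB97M-V/def2-TZVP; adding the median gives 24.0 kcal/mol and leaves 0.0 kcal/mol: within the allowance. The 91 steps counted include this step.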